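As drawn in `C/[N:6]=[C:7](\c1ccoc1)[O:2][c:3]1ccccc1>>C[N:6]([C:7](c1ccoc1)=[O:2])[c:3]1ccccc1`, the reactant has a methyl group on N6 and a double bond from N6 to C7. C7 carries N6, O2 and a furan ring, and it has no hydrogen. The furan is attached through a ring carbon that is not next to the ring oxygen. That ring holds four carbons and one oxygen. O2 sits between C7 and C3, and C3 is a carbon of a phenyl ring. The phenyl ring has no other group on it, and the two ring carbons next to C3 each carry a hydrogen. The reactant is a phenyl imidate, with the phenyl on oxygen and the methyl on nitrogen. O2 and N6 are both bonded to C7, which places them two bonds apart through that carbon. The phenyl ring moves from oxygen to nitrogen within the one molecule: C3-N6 forms and C3-O2 breaks. O2-C7 rises to a double bond and C7-N6 drops to a single bond. The product is an amide: N6 now bears the phenyl ring beside its methyl group and C7, and C7 now bears O2 as a carbonyl oxygen with no other partner. As drawn, this reaction is a Chapman rearrangement; a card (a summary in numbers, counted over reactions of one class) of that class is counted over 36 such reactions that we have computed ourselves; these reactions all start from an aryl or pyridin-2-yl N-methylimidate, a phenyl acetimidate with an aryl or furyl group on nitrogen, or phenyl N-(3-methoxyphenyl)formimidate, with a second aromatic ring on the imidoyl carbon, on the ring that shifts or on nitrogen. The level is ωB97M-V/def2-TZVP//B3LYP-D3(BJ)/def2-SVP in the gas phase, the energies are electronic, and a barrier counts from the minimum at the reactant end of the path. On the card the middle eight tenths of the barriers run from 39.4 kcal/mol to 44.5 kcal/mol, around a median of 41.0 kcal/mol. On its own members, one left out at a time, the card's estimate errs by 1.8 kcal/mol on the mean and stays within two kcal/mol for 53% of them. This reaction's own estimate, made without it, is 41.2 kcal/mol. Calculated, this reaction's barrier is 40.3 kcal/mol. Against the card's middle eight tenths this barrier lies inside the span. The estimate came out 0.9 kcal/mol too high, a miss smaller than the card's mean error of 1.8 kcal/mol. At the saddle point, for C3-N6 eight of ten of the card's reactions have 1.81 Å to 1.89 Å, the card estimates 1.84 Å, and the calculation gives 1.83 Å; for C3-O2 eight of ten of the card's reactions have 1.69 Å to 1.79 Å, the card estimates 1.71 Å, and the calculation gives 1.70 Å.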